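`COc1ccc(-c2cc[c:1]([N:3]=[N+:6]=[N-:9])[n:5]c2)cc1>>COc1ccc(-c2cc[c:1]3[n:3][n:6][n:9][n:5]3c2)cc1`

`c1coc(-c2cc[c:1]([N:3]=[N+:6]=[N-:9])[n:5]c2)n1>>c1coc(-c2cc[c:1]3[n:3][n:6][n:9][n:5]3c2)n1`

Taken from left to right as drawn, each of the two reactions is an azide-tetrazole ring closure.

In both reactions the reacting part is the same: a pyridine ring whose nitrogen is N5 carries an azide on the neighbouring carbon C1, and the azide nitrogens N3, N6 and N9 form an open chain running from C1, with a formal positive charge on N6 and a formal negative charge on N9. The left-hand side of each reaction is this azide, and the right-hand side is a single bicyclic isomer with no formal charges. The right-hand side has one bond that the left-hand side lacks, N5-N9, and no bond is gone. The new bond joins the end of the chain to the ring nitrogen, so a five-membered tetrazole ring closes from C1, N3, N6, N9 and N5, fused to the six-membered ring along C1-N5. C1-N3 gains double-bond character, N3-N6 loses double-bond character, and N6-N9, a terminal double bond on the left, is a ring bond on the right. The changed group is the substituent on the pyridine ring: in the 4-methoxyphenyl member a benzene ring with a methoxy group para to the point of attachment, in the oxazol-2-yl member a five-membered ring joined through the carbon between its oxygen and its nitrogen. On both sides of each reaction this group stands on the ring carbon para to C1, with one ring carbon between it and N5: further off, on none of the atoms whose bonds change and next to none.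

Two reaction energies within 1.0 kcal/mol of each other are too close to call; otherwise the more negative one is named as the lower; right-hand side less left-hand side, taken between the reactant and the product, each at its lowest located minimum: that is either member's reaction energy; the same structures, those optimised at B3LYP-D3(BJ)/def2-SVP, are used at both levels; the four reaction energies are electronic energies, computed for the gas phase. At B3LYP-D3(BJ)/def2-SVP, 1.2 kcal/mol is computed as the reaction energy of the 4-methoxyphenyl member, 2.1 kcal/mol as that of the oxazol-2-yl member; with a difference of 0.9 kcal/mol no lower member is named. Taken at B3LYP-D3(BJ)/def2-TZVP, the reaction energy is 1.1 kcal/mol in the 4-methoxyphenyl member's case and 2.2 kcal/mol in the oxazol-2-yl member's; the difference comes to 1.1 kcal/mol, and the lower value belongs to the 4-methoxyphenyl member. The difference, the oxazol-2-yl member's reaction energy less the 4-methoxyphenyl member's, is itself a reaction energy: that of a formal exchange, the oxazol-2-yl member's reaction run forwards and the 4-methoxyphenyl member's run backwards. Between B3LYP-D3(BJ)/def2-SVP and B3LYP-D3(BJ)/def2-TZVP the shifts in reaction energy are -0.1 kcal/mol for the 4-methoxyphenyl member, +0.1 kcal/mol for the oxazol-2-yl member; with its sign, the difference is +0.9 kcal/mol before and +1.1 kcal/mol after the change, 0.2 kcal/mol apart. In this class, where 447 pairs of 391 reactions are counted, a pair's difference changes by a median of 0.1 kcal/mol, against 0.1 kcal/mol for a reaction energy alone, both as sizes; in eight pairs out of ten the change is 0.3 kcal/mol or less; a lower member can be named at B3LYP-D3(BJ)/def2-SVP in 162 pairs: at B3LYP-D3(BJ)/def2-TZVP the same member is lower in 153, the other in none, and the call is too close in 9; the pairs counted for the class include this pair. If a pair is a new one of this class, the difference at B3LYP-D3(BJ)/def2-SVP is kept as the estimate at B3LYP-D3(BJ)/def2-TZVP, with 0.3 kcal/mol either way covering eight cases out of ten; the lower member stays the lower in 153 of 162 pairs that can be ranked; in this class one reaction energy alone shifts no more than a difference changes: 0.1 kcal/mol against 0.1 kcal/mol in the median; the accuracy of either level is not what these counts test. In this pair the difference changes by 0.2 kcal/mol, within the rule's 0.3 kcal/mol; and a ranking is possible at B3LYP-D3(BJ)/def2-TZVP (the 4-methoxyphenyl member lower) but not at B3LYP-D3(BJ)/def2-SVP.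

How often such an estimate holds was counted on some computed cases of the class; for further cases it may hold less often.

With the geometries unchanged, a better level, ωB97M-V/def2-TZVP, gives reaction energies of -4.7 kcal/mol for the 4-methoxyphenyl member and -3.7 kcal/mol for the oxazol-2-yl member. In electronic energy each step is therefore downhill, not uphill.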